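I begin where the forecaster began, with the drawing alone: `CC[N+:1](=[CH2:8])[O-:9].C[C:5](C)=[CH:2]C(F)F>>CC[N:1]1[CH2:8][C@@H:2](C(F)F)[C:5](C)(C)[O:9]1`. The step drawn here, read from left to right, is a 1,3-dipolar cycloaddition of a nitrone to an alkene. Partner A is `[CH2:8]=[N+:1]([O-:9])CC`, which bears N1, C8 and O9, and partner B is `C[C:5](C)=[CH:2]C(F)F`, which bears C2 and C5.

I read the drawing before anything else. C5 carries two methyl groups. C2 carries a hydrogen and a difluoromethyl group. C8 is a methylene end bonded to N1. O9 is also bonded to N1, and N1 carries an ethyl group. N1 has the formal positive charge and O9 the formal negative charge. Two bonds form: C8-C2 and O9-C5. The product is a five-membered ring of N1, C8, C2, C5 and O9. I commit to that much and go on.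

Now the forecaster's line of thought. The forecaster reasoned that the carbon-carbon bond would be the stronger of the two new bonds. It reasoned that C8-C2 would also join the less substituted ends. The forecaster expected that bond to have come a good way at the transition state. The forecaster expected O9-C5 to stay longer, since it would be the weaker bond and would form at the carbon with the two methyl groups. On the height of the barrier, the forecaster judged the pairing to be electronically fairly neutral. It thought the two methyl groups at the oxygen end would push the barrier up. One bond would be well along and the other would trail. The forecaster concluded that the transition state would be central.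

I leave the forecast there and take the calculation item by item. The carbon-carbon bond comes up now. The optimised structure has C8-C2 measuring 2.17 Å at the transition state. The forecast of 2.20 Å for C8-C2 was 0.03 Å too long, which counts as a hit.

I move to the carbon-oxygen bond. The computed geometry has O9-C5 measuring 2.11 Å. The forecast of 2.50 Å for O9-C5 was 0.39 Å too long.

I want the finished ring for scale. It closes with C8-C2 measuring 1.55 Å at the product end of the path and O9-C5 measuring 1.45 Å.

Lengths give me distances. How far have the bonds come? Bond orders are Wiberg bond orders in the IAO basis and charges are IAO charges, at B3LYP-D3(BJ)/def2-SVP. The two new bonds stand at a C8-C2 bond order of 0.39 at the transition state and an O9-C5 bond order of 0.33. The bonds already present answer with a C8-N1 bond order of 1.38, a C2-C5 bond order of 1.43 and an N1-O9 bond order of 1.20. C8-C2 has covered 40% of the way to its product bond order, and O9-C5 has covered 36% of the way to its product bond order. The two forming bonds have made 38% of their change in bond order on average, with a synchronicity of 0.95 at the transition state. As to the place of the saddle point on the path, the blind forecast that the transition state would be central does not hold: this is an early transition state.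

Is there an intermediate on the way? The path runs in one stage.

Energies are the next question, and I fix the terms for them. Here the level is ωB97M-V/def2-TZVP//B3LYP-D3(BJ)/def2-SVP in the gas phase, energies are told in electronic energy and a barrier is measured from the separated molecules, save where something else is named. I start with the frontier orbitals of the two partners. The gap from the HOMO of partner A to the LUMO of partner B at B3LYP-D3(BJ)/def2-SVP, 5.9 eV, is smaller than the gap from the HOMO of partner B to the LUMO of partner A at B3LYP-D3(BJ)/def2-SVP, 6.6 eV.

What does it cost to bring the partners into the geometry of the saddle point? The electronic distortion energy of partner A at B3LYP-D3(BJ)/def2-SVP in the gas phase, 13.5 kcal/mol, is larger than that of partner B, 11.5 kcal/mol. Against that cost stands an electronic interaction energy of -22.4 kcal/mol between the two distorted partners at the transition state at B3LYP-D3(BJ)/def2-SVP in the gas phase. The 13.5 kcal/mol of electronic energy to distort partner A, the 11.5 kcal/mol of electronic energy to distort partner B and the electronic interaction energy of -22.4 kcal/mol between them add up to the barrier of 2.6 kcal/mol in electronic energy above the separated molecules at B3LYP-D3(BJ)/def2-SVP in the gas phase.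

I look at the whole step next. From one side to the other the calculation has a -36.8 kcal/mol reaction energy at ωB97M-V/def2-TZVP//B3LYP-D3(BJ)/def2-SVP in the gas phase, in electronic energy, between the separate, relaxed molecules of the two sides.

One question remains: how high is the pass? On the geometries optimised at B3LYP-D3(BJ)/def2-SVP, the saddle point's and those of the minima on both sides, the barrier in electronic energy above the separated molecules in the gas phase comes to 2.6 kcal/mol at B3LYP-D3(BJ)/def2-SVP, 3.7 kcal/mol at M06-2X/6-31G(d), 10.7 kcal/mol at M06-2X/def2-TZVP and 10.0 kcal/mol at ωB97M-V/def2-TZVP. The blind forecast of 16.0 kcal/mol for the barrier in electronic energy above the separated molecules at ωB97M-V/def2-TZVP//B3LYP-D3(BJ)/def2-SVP in the gas phase was 6.0 kcal/mol too high.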